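How close can someone get to the barrier and the transition state of this step from the drawn structures alone?

Start with what the forecaster had in hand: the structures, the bonds that change, the level of theory and the medium. It had no number from the calculation, so no length, no charge and no energy. The step it looked at is this: `CC(C)(C)[C:4]#[N+:6][S-:7].CS[CH:1]=[CH2:8]>>CS[C@@H:1]1[S:7][N:6]=[C:4](C(C)(C)C)[CH2:8]1`. As drawn, from left to right, this step is a 1,3-dipolar cycloaddition of a nitrile sulfide to an alkene. Partner A is `CC(C)(C)[C:4]#[N+:6][S-:7]`, which bears C4, N6 and S7, and partner B is `[CH2:8]=[CH:1]SC`, which bears C1 and C8.

Read the drawing with me. In partner A, a tert-butyl group is bonded to C4, C4 is triple-bonded to N6, and N6 carries S7 at the end of the chain, with a positive charge drawn on N6 and a negative one on S7. In partner B, a methylthio group is bonded to C1, and C1 is double-bonded to the terminal carbon C8. Two new bonds form, C4-C8 and S7-C1, and C8-C1 drops to a single bond. C4-N6 is drawn as a double bond on the right. The product on the right is a five-membered ring.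

The forecaster reasoned that the methylthio group should make C8 the nucleophilic end of the alkene. It reasoned that C4 should be the electrophilic end of the dipole, with the soft sulfur at the other end. The forecaster judged the nitrile sulfide a reactive, high-energy dipole, and it expected a strongly exothermic ring closure. The forecaster concluded that this pairing and this reactivity should mean a low barrier and an early transition state. It pictured both forming bonds as still long relative to their final lengths. The forecaster thought that sulfur's large radius should make the S7-C1 distance long too. It guessed one figure for the barrier and one for each distance.

Now the calculation, one item at a time. The path runs in one stage. Begin with the carbon-carbon contact. The optimised structure has a C4-C8 distance of 2.18 Å at the transition state. The forecast of 2.25 Å for C4-C8 is 0.07 Å longer than the calculated value and counts as a hit. In the product the same two atoms stand at a C4-C8 distance of 1.52 Å at the product end of the path. The sulfur end comes next, where the calculation shows an S7-C1 distance of 2.96 Å at the transition state. The forecast of 2.60 Å for S7-C1 is 0.36 Å shorter than the calculated value. The product has an S7-C1 distance of 1.85 Å at the product end of the path.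

A second measure helps here. By bond order is meant the Wiberg bond order in the IAO basis, by charge the IAO charge, at B3LYP-D3(BJ)/def2-SVP. The forming bonds show a C4-C8 bond order of 0.32 at the transition state and an S7-C1 bond order of 0.20. The two bonds present from the start show a C4-N6 bond order of 2.19 and a C8-C1 bond order of 1.60. C4-C8 stands at 32% of its change in bond order, and S7-C1 stands at 20% of its change in bond order. The two forming bonds have made 26% of their change in bond order on average. Their balance comes to a synchronicity of 0.77 at the transition state. And where on the path does that place the transition state? The blind forecast that the transition state would be early holds: this is an early transition state. On the electrons, partner A has taken up 0.04 e of charge at the transition state, and partner B has given up 0.04 e of charge at the transition state.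

That leaves the energies. What follows is electronic energy at ωB97M-V/def2-TZVP on geometries from B3LYP-D3(BJ)/def2-SVP in the gas phase wherever nothing else is named, with each barrier counted from the separated molecules. What does it cost to reshape the partners? The electronic distortion energy of partner B at B3LYP-D3(BJ)/def2-SVP in the gas phase, 4.1 kcal/mol, is smaller than that of partner A, 13.4 kcal/mol. Set against that stands an electronic interaction energy of -16.7 kcal/mol between the two distorted partners at the transition state at B3LYP-D3(BJ)/def2-SVP in the gas phase. Over the whole step the calculation has a reaction energy of -51.6 kcal/mol in electronic energy between the separate, relaxed molecules of the two sides at ωB97M-V/def2-TZVP//B3LYP-D3(BJ)/def2-SVP in the gas phase. Last is the climb itself, which comes out as a 7.3 kcal/mol barrier in electronic energy above the separated molecules at ωB97M-V/def2-TZVP//B3LYP-D3(BJ)/def2-SVP in the gas phase. The blind forecast of 13.0 kcal/mol for the barrier in electronic energy above the separated molecules at ωB97M-V/def2-TZVP//B3LYP-D3(BJ)/def2-SVP in the gas phase lies 5.7 kcal/mol over the calculated value.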